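`COC(OC)[C@H:7](C)[OH:4].FC[CH:1]=[O:5]>>COC(OC)[C:7](C)=[O:4].FC[CH2:1][OH:5]`

`C[C@@H:7](c1cccc(C(F)(F)F)c1)[OH:4].FC[CH:1]=[O:5]>>C[C:7](c1cccc(C(F)(F)F)c1)=[O:4].FC[CH2:1][OH:5]`

Read from left to right, both reactions drawn here are of one class: each is an uncatalysed transfer of two hydrogens from an alcohol to a carbonyl group.

One change separates the two structures: the group on C7 of the alcohol, dimethoxymethyl in the dimethoxymethyl member and 3-(trifluoromethyl)phenyl in the 3-(trifluoromethyl)phenyl member. Worth noting for later: this group sits directly on a reacting atom, C7, whose bond to H7 breaks. In the dimethoxymethyl member, C7 is bonded to an acetal carbon carrying two methoxy groups. In the 3-(trifluoromethyl)phenyl member, C7 is bonded to a carbon of a benzene ring, and the trifluoromethyl group stands meta to that ring carbon.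

The rest is common to both. The alcohol is secondary: besides the varied group, C7 carries a methyl group, H7 and the hydroxyl oxygen O4, which holds H4. The partner is fluoroacetaldehyde, with C1 as its carbonyl carbon, double-bonded to O5 and carrying a fluoromethyl group.

Two bonds form and two break. H7 passes from C7 to C1: H7-C7 breaks and H7-C1 forms. H4 passes from O4 to O5: O4-H4 breaks and H4-O5 forms. C7-O4 rises to a double bond, and C1-O5 drops to a single bond.

Each member gives a methyl ketone with C7 as its carbonyl carbon, plus fluoroethanol, where C1 is now a methylene carbon bonded to the hydroxyl oxygen O5.

For either member a barrier is the height above the separated molecules; both levels use one set of geometries, optimised at B3LYP-D3(BJ)/def2-SVP; the numbers compared are electronic energies in the gas phase; two barriers that lie 1.0 kcal/mol or less apart count as too close to call.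

At B3LYP-D3(BJ)/def2-SVP, the dimethoxymethyl member has a barrier of 15.8 kcal/mol and the 3-(trifluoromethyl)phenyl member one of 13.2 kcal/mol; the 3-(trifluoromethyl)phenyl member's is the lower by 2.6 kcal/mol.

The barriers at ωB97M-V/def2-TZVP are 26.4 kcal/mol for the dimethoxymethyl member and 23.9 kcal/mol for the 3-(trifluoromethyl)phenyl member: the two lie 2.5 kcal/mol apart, and the 3-(trifluoromethyl)phenyl member has the lower barrier.

The barriers move by +10.6 kcal/mol for the dimethoxymethyl member and by +10.7 kcal/mol for the 3-(trifluoromethyl)phenyl member between B3LYP-D3(BJ)/def2-SVP and ωB97M-V/def2-TZVP; with its sign, as the 3-(trifluoromethyl)phenyl member's barrier less the dimethoxymethyl member's, the gap reads -2.6 kcal/mol and then -2.5 kcal/mol: a move of 0.1 kcal/mol.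

Taking the counted pairs of the class together, 271 pairs of 267 reactions, barriers move by 9.2 kcal/mol in the median, gaps by 0.4 kcal/mol, each taken without its sign; in eight of ten pairs the gap moves by 0.9 kcal/mol at most; of the 163 pairs with a called gap at B3LYP-D3(BJ)/def2-SVP the order is the same at ωB97M-V/def2-TZVP for 126, the other way round for none and too close to call for 37; the class's count takes in this pair too.

As for a further pair of this class, the gap at ωB97M-V/def2-TZVP is estimated as the gap at B3LYP-D3(BJ)/def2-SVP, plus or minus 0.9 kcal/mol in eight cases of ten; a single barrier is another matter: its median move, 9.2 kcal/mol, is at least twice the gap's, 0.4 kcal/mol; none of these numbers says how accurate either level is.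

Worked on this pair: a move of 0.1 kcal/mol, within the allowance of 0.9 kcal/mol; the order of the two holds, with the 3-(trifluoromethyl)phenyl member the lower at B3LYP-D3(BJ)/def2-SVP as at ωB97M-V/def2-TZVP.

How often such an estimate holds was counted on some computed cases of the class; for further cases it may hold less often.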